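Start with the groups on and next to the reacting atoms in the reaction as drawn: `CCOC(=O)C[C@@H:2]([CH2:9]C)[O:4][C:1](SC)=[S:5]>>CCOC(=O)C/[CH:2]=[CH:9]\C.CS[C:1](=[O:4])[SH:5]`. The step drawn here, read from left to right, is a Chugaev elimination. On the left stands one molecule, `CCOC(=O)C[C@@H:2]([CH2:9]C)[O:4][C:1](=[S:5])SC`, an ethyl ester whose chain carries the reacting carbons. What sits at C2? It bears one hydrogen, O4, C9 and a methylene group joined to the ester group. C9 bears a methyl group and two hydrogens, one of them H9. O4 links C2 to C1, and C1 carries a double bond to S5 and a methylthio group. What stands on the right? You find two molecules. One is `C/[CH:9]=[CH:2]\CC(=O)OCC`, an ethyl ester with a carbon-carbon double bond between C2 and C9, drawn cis. The other is `CS[C:1](=[O:4])[SH:5]`, in which C1 bears O4, S5 and the methylthio group, and S5 carries the former H9. Which bonds change? H9 passes from C9 to S5: H9-S5 forms and H9-C9 breaks. C2-O4 breaks as well. C9-C2 rises to a double bond, O4-C1 rises to a double bond, and C1-S5 drops to a single bond. At the transition state, H9, S5, C1, O4, C2 and C9 form a ring of six atoms. The geometries come from B3LYP-D3(BJ)/def2-SVP and stay the same at both levels; by reaction energy is meant the difference between the separate, relaxed molecules of the two sides; electronic energies in the gas phase are used throughout. The reaction energy of this step is 10.6 kcal/mol at B3LYP/def2-SVP, 19.7 kcal/mol at B3LYP-D3(BJ)/def2-SVP; that is a shift of +9.1 kcal/mol. For this class (224 counted steps), shifts run from +5.5 kcal/mol to +10.0 kcal/mol in eight cases of ten, with a median of +7.8 kcal/mol; this step is among those counted and lies inside that span. On a further step of the class, the estimate of the reaction energy at B3LYP-D3(BJ)/def2-SVP is the value at B3LYP/def2-SVP plus 7.8 kcal/mol; 2.3 kcal/mol is the margin (how far that span reaches from its median); the margin is on the shift between the two levels alone, not on how accurate either level is. On this step: 10.6 kcal/mol plus 7.8 kcal/mol gives 18.4 kcal/mol; the calculation at B3LYP-D3(BJ)/def2-SVP has 19.7 kcal/mol, a gap of 1.3 kcal/mol, inside the margin; taken over unchanged, the value at B3LYP/def2-SVP would lie 9.1 kcal/mol from the one at B3LYP-D3(BJ)/def2-SVP.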